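`O=[N+]([O-])c1cccc([C:9]#[N+:5][N-:2][C:6](c2ccccc2)=[O:7])c1`

The bonds to be made and changed are C9-O7, N2-C6, C9-N5 and C6-O7, all of them marked by the atom labels in the reaction `O=[N+]([O-])c1cccc([C:9]#[N+:5][N-:2][C:6](c2ccccc2)=[O:7])c1>>O=[N+]([O-])c1cccc(-[c:9]2[o:7][c:6](-c3ccccc3)[n:2][n:5]2)c1`. The step drawn here, read from left to right, is a ring closure of an N-acyl nitrile imine to a 1,3,4-oxadiazole. The reactant is a single molecule, and its reacting atoms form an open chain of five: C9, N5, N2, C6, O7. C9 carries a benzene ring with a nitro group in the meta position relative to C9. C9 is joined to N5 by a triple bond, and N5 bears a formal positive charge. N5 is singly bonded to N2, which bears a formal negative charge. N2 is singly bonded to C6, the carbonyl carbon of a benzoyl group: C6 carries an unsubstituted phenyl ring and a double bond to O7. None of the five chain atoms bears a hydrogen. The ends of the chain are C9 and O7, so a bond between them closes a ring. One bond forms, C9-O7, and none breaks. Three bonds change order as drawn: N2-C6 rises to a double bond, C9-N5 drops to a double bond, and C6-O7 drops to a single bond. The nitrogen-nitrogen bond is drawn single on both sides. The nitro group and the two benzene rings keep their bonds as drawn, and the charges drawn within the nitro group stand on both sides. The product holds a new five-membered ring of two carbons, two nitrogens and one oxygen, with O7 now bridging C9 and C6, and the formal charges on N5 and N2 are gone. Both barriers count from the reactant at its lowest located minimum, at B3LYP-D3(BJ)/def2-SVP, with geometries and harmonic frequencies of that level, as an ideal gas at 298.15 K and 1 atm; in this class one molecule passes through the saddle point. A Gibbs free energy of activation adds to the electronic barrier the changes in zero-point energy, thermal enthalpy and, times minus the temperature, entropy. In electronic energy 6.2 kcal/mol, in free energy 7.1 kcal/mol: this reaction's correction comes to +0.9 kcal/mol. The entropy term alone comes to +1.9 kcal/mol: a single molecule keeps its translation and nearly all its rotation on the way to the saddle point. Four in five of 97 counted reactions of the class show a correction from +0.4 kcal/mol to +1.4 kcal/mol, median +0.8 kcal/mol; here it lies inside that range. Among these reactions a correction of +0.8 kcal/mol brought the electronic barrier to the one in free energy, within a margin of 0.6 kcal/mol, in at least four cases in five. For this reaction the sum is 7.0 kcal/mol, the computed barrier 7.1 kcal/mol: a gap of 0.1 kcal/mol, inside the margin.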